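Two bonds are at stake in `CCO[c:8]1[cH:7][cH:3][c:12]([O:5][CH2:9]/[CH:13]=[CH:11]/C)[cH:10][cH:2]1`: C3-C11 has to form and O5-C9 has to break. Drawn with its labels, the chair path is `CCO[c:8]1[cH:7][cH:3][c:12]([O:5][CH2:9]/[CH:13]=[CH:11]/C)[cH:10][cH:2]1>>CCO[C:8]1=[CH:7][C@H:3]([C@@H:11](C)[CH:13]=[CH2:9])[C:12](=[O:5])[CH:10]=[CH:2]1`, and the boat path is `CCOc1cc[c:12]([O:5][CH2:9]/[CH:13]=[CH:11]/C)[cH:3][cH:7]1>>CCOC1=[CH:7][C@H:3]([C@H:11](C)[CH:13]=[CH2:9])[C:12](=[O:5])C=C1`. What do the drawings demand? The chain on O5 runs through C9 and C13 to C11, which carries a methyl group and a double bond to C13. C3 is a ring carbon next to C12, the carbon that bears O5, and the ethoxy group stands on C8, across the ring from C12. The atoms C3, C12, O5, C9, C13 and C11 make up the ring of six at the transition state. Around that ring the drawn bonds shift as well: C12-O5 rises to a double bond, C9-C13 rises to a double bond, C13-C11 drops to a single bond and C3-C12 drops to a single bond. Outside it, C3-C7 drops to a single bond.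

Both paths make and break the very same bonds. What separates them, then? By name, one goes through a chair and the other through a boat, after the forms of cyclohexane in which the six ring atoms lie at the saddle point. The products, `[CH2:9]=[CH:13][C@H:11](C)[C@H:3]1[CH:7]=[C:8](OCC)[CH:2]=[CH:10][C:12]1=[O:5]` from the chair path and `[CH2:9]=[CH:13][C@@H:11](C)[C@H:3]1[CH:7]=C(OCC)C=C[C:12]1=[O:5]` from the boat path, differ as drawn in the arrangement at C11.

Three things have to be known about these two paths. How far has the breaking bond come at each saddle point? How do the two end points compare? How high does each saddle point stand above the reactant they share?

Take the breaking bond. Progress along a bond can be counted as a share of its change in bond order, and the bond orders are of Wiberg's kind, in the IAO basis, at B3LYP-D3(BJ)/def2-SVP. Following the chair path to its saddle point, the calculation finds that O5-C9 stands at 74% of its change in bond order at the chair transition state. The boat path, taken the same way, has its own value: O5-C9 stands at 82% of its change in bond order at the boat transition state.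

Energies come next, and unless the sentence names something else, read every energy as electronic energy at ωB97M-V/def2-TZVP on geometries from B3LYP-D3(BJ)/def2-SVP in the gas phase and every barrier as measured from the reactant at its lowest located minimum. What of the end points? In the calculation, the reaction energy in electronic energy between the reactant and the product, each at its lowest located minimum at ωB97M-V/def2-TZVP//B3LYP-D3(BJ)/def2-SVP in the gas phase on the boat path, 7.8 kcal/mol, and that on the chair path, 7.1 kcal/mol, are about the same.

How high are the two saddle points? Computed from the reactant the paths share, from the boat path to the chair path the barrier in electronic energy above the reactant at its lowest located minimum at ωB97M-V/def2-TZVP//B3LYP-D3(BJ)/def2-SVP in the gas phase goes down by 3.3 kcal/mol, from 43.2 kcal/mol to 39.9 kcal/mol. The chair path is favoured over the boat path, of the paths computed.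

What sets the two saddle points apart? One measure is synchronicity, and the synchronicity at the boat transition state, 0.59, is smaller than that at the chair transition state, 0.68. Which bond has come further on each path? Here at the boat transition state, O5-C9 is further along than C3-C11, and at the chair transition state, O5-C9 is further along than C3-C11. What do the two saddle points share? The two paths are about the same in the mean share of their change in bond order that the two forming and breaking bonds have made and the share of its change in bond order that C3-C11 has made, all at the transition state. Where does each stand between reactant and product? The transition state is central in both paths.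

A careful reader can set one further pair of barriers beside these: the barrier in electronic energy above the reactant at its lowest located minimum at B3LYP-D3(BJ)/def2-SVP in the gas phase on the chair path, 33.4 kcal/mol, is lower than that on the boat path, 35.5 kcal/mol.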